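`CC(C)[C:1]([C:4](C)=[C:9](C)[CH3:5])=[O:3]`

What happens to this hydrogen shift when the isopropyl group on C1 is replaced by a 3-furyl group?

Begin with the bonds that have to change in `CC(C)[C:1]([C:4](C)=[C:9](C)[CH3:5])=[O:3]>>CC(C)/[C:1](=[C:4](\C)[C:9](C)=[CH2:5])[OH:3]`: H5-C5 breaks and H5-O3 forms. H5 travels from C5 to O3, and the chain between them rearranges. C1-O3 drops to a single bond, C4-C1 rises to a double bond, C9-C4 drops to a single bond and C5-C9 rises to a double bond. In `C[C:9]([CH3:5])=[C:4](C)[C:1](c1ccoc1)=[O:3]>>C[C:9](=[CH2:5])/[C:4](C)=[C:1](/c1ccoc1)[OH:3]` the same bonds change.

Now read the two drawings side by side. The reacting chain O3, C1, C4, C9, C5 is identical in both, and each of C4 and C9 carries a methyl group in both. The one difference is the group on C1: an isopropyl group in one member, and in the other a five-membered ring containing one oxygen atom. C1 is bonded directly to O3, the atom that gains a bond to H5. The change therefore sits next to a reacting atom, and C5 lies three bonds from C1, along the path through C4 and C9.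

That leaves some open questions. Does the barrier respond to a change at this position? Do H5-O3 and H5-C5 stand differently at the two transition states? And where does each step end?

Take the barrier. Energies are given in electronic energy at ωB97M-V/def2-TZVP//B3LYP-D3(BJ)/def2-SVP in the gas phase and a barrier is counted from the reactant at its lowest located minimum, unless something else is named. In the calculation, from the isopropyl member to the 3-furyl member the barrier in electronic energy above the reactant at its lowest located minimum at ωB97M-V/def2-TZVP//B3LYP-D3(BJ)/def2-SVP in the gas phase goes up by 2.4 kcal/mol, from 29.6 kcal/mol to 32.0 kcal/mol.

Turn next to the two transition states. By bond order is meant the Wiberg bond order in the IAO basis, by charge the IAO charge, at B3LYP-D3(BJ)/def2-SVP. The bond to ask about at the start is H5-O3, with its oxygen bonded to C1, and its partner in the transfer is H5-C5. For this pair of bonds, at the transition state of the isopropyl member, H5-C5 and H5-O3 are about equally far along, and H5-C5 and H5-O3 are about equally far along at the transition state of the 3-furyl member. As for the place along the path, the transition state is central in both members. Across the pair, the two members are about the same in the mean share of their change in bond order that the two forming and breaking bonds have made, the charge on H5, the charge on C5, the charge on O3 and the synchronicity, all at the transition state.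

Where does each step end? The reaction energy in electronic energy between the reactant and the product, each at its lowest located minimum at ωB97M-V/def2-TZVP//B3LYP-D3(BJ)/def2-SVP in the gas phase for the isopropyl member, 9.9 kcal/mol, is lower than that for the 3-furyl member, 11.8 kcal/mol.

For a final comparison of the barriers, the barrier in electronic energy above the reactant at its lowest located minimum at B3LYP-D3(BJ)/def2-SVP in the gas phase for the 3-furyl member, 27.5 kcal/mol, is higher than that for the isopropyl member, 26.1 kcal/mol.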